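The question is how high the barrier of the step below stands and how long its forming bonds are at the saddle point.

The reactants and the product are drawn as `c12c(N(c3ncnc4cc(OC)c(cc34)NC(=O)/[CH:3]=[CH:2]/CCC)CCC1)cccc2.[CH:5]1C[CH:9]=[CH:4][CH:7]=1>>CCC[C@H:2]1[C@@H:9]2C[C@@H:5]([CH:7]=[CH:4]2)[C@@H:3]1C(=O)Nc1c(OC)cc2c(c1)c(N1c3c(CCC1)cccc3)ncn2`. In the substrate, C2 and C3 are the two alkene carbons. C2 carries a propyl group and C3 carries the amide carbonyl. The amide nitrogen sits on a quinazoline ring, which also bears a methoxy group and the ring nitrogen of a tetrahydroquinoline. In the cyclopentadiene, C9 and C4 share one double bond, C7 and C5 share the other, and a methylene carbon links C9 to C5. In the product, C2-C9 and C3-C5 are new bonds, and that methylene carbon bridges C9 and C5. C2-C3, C9-C4 and C7-C5 each drop to a single bond, and C4-C7 becomes double.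

This is a Diels-Alder reaction.

The forecaster had the drawings, the changing bonds, the method and what was asked, but no number. The forecaster reasoned that the amide carbonyl was the only activating group. It thought that group a modest one, since the amide nitrogen would donate into it. The propyl group on C2 was expected to donate weakly into the alkene and to hinder approach at that carbon. Both effects should make the alkene less reactive than a simple acrylate. The forecaster thought the large substrate could bind the diene. It reasoned that this contact would be partly lost at the transition state. Overall the forecaster expected a barrier above the value for an activated alkene and cyclopentadiene.

For the geometry, the forecaster reasoned that polarization by the carbonyl would make C2 the more electrophilic alkene carbon. It expected bond formation to be further along at C2-C9 than at C3-C5. The propyl group was expected to oppose this preference, so the difference between the two bonds should be moderate.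

OrbMol v2 (a neural network potential) supplied both energies and geometries. The potential aims to copy ωB97M-V with def2-TZVPD. A small network trained on related steps at the potential's target DFT level corrected geometries and energies alike.

Gas-phase electronic energy is meant, measured from the two partners' complex.

The step as a whole comes with a -21.9 kcal/mol reaction energy, from the first minimum to the last. The climb itself is a barrier of 23.4 kcal/mol. The blind forecast of 22.0 kcal/mol for the barrier ended up 1.4 kcal/mol too low. A single arrangement and conformer of the partners was followed, and a lower one is not ruled out.

Charges and Wiberg bond orders stem from GFN2-xTB. The forming bonds appear as C2-C9 with a bond order of 0.37 at the transition state and C3-C5 with a bond order of 0.29. The alkene bond of the substrate stands as C2-C3 with a bond order of 1.47. Within the diene frame come C9-C4 with a bond order of 1.44, C4-C7 with a bond order of 1.40 and C7-C5 with a bond order of 1.48.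

As for the lengths, the optimised product has C2-C9 of length 1.56 Å at the path's end and C3-C5 measuring 1.56 Å at the product end of the path. The saddle point itself shows C2-C9 at 2.15 Å at the transition state. The guess of 2.17 Å for C2-C9 ended up 0.02 Å too long. Its companion bond is C3-C5 measuring 2.25 Å at the transition state. The guess of 2.34 Å for C3-C5 was 0.09 Å too long. The carbonyl group on the alkene lies away from the diene (exo), and the other approach is not told here.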